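How high is the barrier in `C=C/[CH:3]=[N+:5](/C)[CH2-:4].C[C:8]#[C:1]CO>>C=C[C@@H:3]1[N:5](C)[CH2:4][C:1](CO)=[C:8]1C`, and what does the transition state look like?

The forecaster judged the unstabilized ylide to be a very reactive dipole, and it judged the alkyne to be unactivated. It reasoned that two new single bonds in place of two pi bonds would make the step strongly exothermic. From that, the forecaster concluded that the transition state should be early, with long forming bonds. It inferred the height of the barrier from the same exothermic character. The forecaster then compared the two ends of the ylide. It reasoned that the bare methylene at C4 would be more exposed and more carbanionic than C3, which would be encumbered by its vinyl group. It expected C4-C1 to be the shorter forming bond and C3-C8 the longer, and it expected both to stand well beyond their final lengths.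

Let us now take the calculation one item at a time, and begin with what the drawing itself tells us.

The step drawn here, read from left to right, is a 1,3-dipolar cycloaddition of an azomethine ylide to an alkyne.

Of the two molecules, partner A is `C=C/[CH:3]=[N+:5](\[CH2-:4])C`, which bears C3, C4 and N5, and partner B is `C[C:8]#[C:1]CO`, which bears C1 and C8. Read the product side carefully. C3-C8 and C4-C1 form, so a ring of five atoms closes through C3, N5, C4, C1 and C8. C3-N5 drops to a single bond, and C8-C1 drops from a triple to a double bond. The vinyl group stays on C3, the methyl group on C8 and the hydroxymethyl group on C1.

Start at the saddle point, which the calculation locates with a single imaginary frequency of 280i cm-1. Looking closer at that motion, of the stretching of the two forming bonds in the imaginary mode, C4-C1 makes up 65%. Along the path the bonds change in one stage.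

Take the bond at the vinyl-bearing end. The optimised structure has C3-C8 at 2.62 Å at the transition state, and the closed ring has C3-C8 at 1.52 Å at the product end of the path. The blind forecast of 2.45 Å for C3-C8 at the transition state came out 0.17 Å too short.

Now move to the methylene end, where the saddle point shows C4-C1 at 2.31 Å and the closed ring has C4-C1 at 1.51 Å at the product end of the path. The blind forecast of 2.25 Å for C4-C1 at the transition state came out 0.06 Å too short, which counts as a hit.

Lengths alone give only part of the story, so we also need a measure of bonding: bond orders are Wiberg bond orders in the IAO basis, at B3LYP-D3(BJ)/def2-SVP. The forming bonds stand at C3-C8 with a bond order of 0.17 at the transition state and C4-C1 with a bond order of 0.27. The bonds already present in the partners show C3-N5 with a bond order of 1.28, C8-C1 with a bond order of 2.51 and N5-C4 with a bond order of 1.32. Expressed as progress, C3-C8 stands at 17% of its change in bond order, and C4-C1 stands at 26% of its change in bond order. The two forming bonds have made 21% of their change in bond order on average. The blind forecast that the transition state would be early holds: the transition state is early.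

The orbitals of the separate partners come next. Partner A has the HOMO of partner A at -4.2 eV at B3LYP-D3(BJ)/def2-SVP and the LUMO of partner A at -0.9 eV at B3LYP-D3(BJ)/def2-SVP. Partner B has the HOMO of partner B at -7.0 eV at B3LYP-D3(BJ)/def2-SVP and the LUMO of partner B at 0.7 eV at B3LYP-D3(BJ)/def2-SVP. The gap from the HOMO of partner B to the LUMO of partner A at B3LYP-D3(BJ)/def2-SVP, 6.1 eV, is larger than the gap from the HOMO of partner A to the LUMO of partner B at B3LYP-D3(BJ)/def2-SVP, 4.9 eV.

Before we turn to energies, one convention: unless something else is named, barriers are counted from the separated molecules and given in electronic energy, in the gas phase, at ωB97M-V/def2-TZVP//B3LYP-D3(BJ)/def2-SVP. Reshaping the first partner takes 6.3 kcal/mol of electronic energy to distort partner A into its transition-state shape at B3LYP-D3(BJ)/def2-SVP in the gas phase. Reshaping the second takes 8.4 kcal/mol of electronic energy to distort partner B into its transition-state shape at B3LYP-D3(BJ)/def2-SVP in the gas phase. Opposite these costs stands an electronic interaction energy of -16.1 kcal/mol between the two distorted partners at the transition state at B3LYP-D3(BJ)/def2-SVP in the gas phase.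

The step as a whole comes with a reaction energy of -82.3 kcal/mol at ωB97M-V/def2-TZVP//B3LYP-D3(BJ)/def2-SVP in the gas phase, in electronic energy, between the separate, relaxed molecules of the two sides.

That leaves your question about the height of the climb. One count of it is a barrier of 7.0 kcal/mol at ωB97M-V/def2-TZVP//B3LYP-D3(BJ)/def2-SVP in the gas phase, in electronic energy, above the complex of the two partners. The other count is a barrier of 1.1 kcal/mol at ωB97M-V/def2-TZVP//B3LYP-D3(BJ)/def2-SVP in the gas phase, in electronic energy, above the separated molecules. The blind forecast of 11.0 kcal/mol for the barrier in electronic energy above the separated molecules at ωB97M-V/def2-TZVP//B3LYP-D3(BJ)/def2-SVP in the gas phase came out 9.9 kcal/mol too high.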